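Notes for later, on one ring that loses its nitrogens. Start with the groups in `C[C@@H:8]1[CH:4]=[C:6](Br)[CH2:5][N:7]=[N:1]1`. C8 carries the methyl group and one hydrogen, and it is bonded to N1 and C4. C6 carries the bromine and is bonded to C4 and C5. C5 is a methylene carbon bonded to N7. C4 holds one hydrogen and stands between the two substituted carbons. Walking round the ring as drawn gives C8, C4, C6, C5, N7, N1: six atoms in all, with a double bond between C4 and C6 and a double bond between N7 and N1. C8 is also a stereocentre as drawn. The two nitrogens are neighbours, each with one bond to a carbon, so cutting those two carbon-nitrogen bonds frees them as one small molecule.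

The step as drawn is `C[C@@H:8]1[CH:4]=[C:6](Br)[CH2:5][N:7]=[N:1]1>>C/[CH:8]=[CH:4]\[C:6](Br)=[CH2:5].[N:7]#[N:1]`. On the right stand `[N:7]#[N:1]` and the diene `[CH2:5]=[C:6](Br)/[CH:4]=[CH:8]\C`, with the methyl group and C6 drawn cis across the new C8-C4 double bond. C8-N1 breaks and C5-N7 breaks. These are the only two bonds lost; no new connection between atoms appears, and the four ring carbons stay linked as a chain. The rest is bookkeeping of electron pairs, and three curly arrows cover it: one from C4-C6 into C6-C5, one from C5-N7 into N7-N1, and one from C8-N1 into C8-C4. The stereocentre at C8 is gone in the diene.

Energies are electronic, at B3LYP-D3(BJ)/def2-SVP; the barrier is counted from the minimum at the reactant end of the path; each number in a solvent rests on single points at the gas-phase geometries and is set against the gas phase; 0.5 kcal/mol or less counts as about the same. The calculation gives this step a barrier of 12.8 kcal/mol in the gas phase. For acetonitrile, the conductor-like model raises the barrier by 1.8 kcal/mol; SMD raises it by 2.5 kcal/mol. For toluene, the conductor-like model raises the barrier by 1.0 kcal/mol; SMD raises it by 1.5 kcal/mol. Acetonitrile leaves the barrier 0.8 kcal/mol above where toluene leaves it, both in the conductor-like model. By charge is meant the IAO charge. The labelled atoms are the ring atoms of `C[C@@H:8]1[CH:4]=[C:6](Br)[CH2:5][N:7]=[N:1]1`: C8-N1 and C5-N7 break, C8-C4 and C6-C5 rise to double bonds, N7-N1 rises to a triple bond, and C4-C6 drops to a single bond. At the transition state the labelled atoms bear about as much charge, signs aside, as at the reactant end of the path. In every 100 steps computed alike whose labelled atoms bear about as much charge, signs aside, at the transition state, acetonitrile in the conductor-like model lowers the barrier in 51, raises it in 16 and leaves it about the same in 33: this step belongs to the 16 with the higher barrier; in SMD acetonitrile raises this step's barrier.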